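`CC(C)[C:4]#[N+:9][O-:6].C[C:8](Cl)=[CH2:7]>>CC(C)[C:4]1=[N:9][O:6][CH2:7][C@:8]1(C)Cl`

`CC(C)[C:4]#[N+:9][O-:6].C[C:8](F)=[CH2:7]>>CC(C)[C:4]1=[N:9][O:6][CH2:7][C@:8]1(C)F`

As drawn, from left to right, either reaction is a 1,3-dipolar cycloaddition of a nitrile oxide to an alkene.

In both reactions the partner that stays the same is the nitrile oxide: C4 carries an isopropyl group and is triple-bonded to N9, which bears a formal positive charge and is joined to O6, which bears a formal negative charge. The alkene in each reaction has a terminal methylene carbon, C7, double-bonded to C8, and C8 also carries a methyl group. In the chloro member and the fluoro member alike, two bonds form: C4-C8 and O6-C7. No bond is lost outright as drawn: C4-N9 drops to a double bond, and C8-C7 drops to a single bond. The formal charges on N9 and O6 are absent from the drawn products. The one group that differs is the halogen on C8: chlorine in the chloro member, fluorine in the fluoro member. It sits directly on a reacting atom, the carbon that receives the new bond C4-C8. Each product is a five-membered ring of C4, N9, O6, C7 and C8, with the isopropyl group on C4; C8 carries the methyl group and the halogen and is drawn with one defined configuration.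

Every barrier below is an electronic energy in the gas phase; no structure is optimised anew for either level: the geometries are those of B3LYP-D3(BJ)/def2-SVP; no lower barrier is named where the two lie within 1.0 kcal/mol; the two barriers have the same kind of zero: the separated molecules.

At M06-2X/def2-TZVP one finds a barrier of 20.3 kcal/mol for the chloro member and of 22.3 kcal/mol for the fluoro member; between the two lies a gap of 2.0 kcal/mol, the chloro member being the lower.

The barriers at ωB97M-V/def2-TZVP are 17.0 kcal/mol for the chloro member and 19.1 kcal/mol for the fluoro member: the chloro member has the lower barrier, by 2.1 kcal/mol.

The chloro member's barrier moves by -3.3 kcal/mol from M06-2X/def2-TZVP to ωB97M-V/def2-TZVP, the fluoro member's by -3.2 kcal/mol; with its sign, as the fluoro member's barrier less the chloro member's, the gap reads +2.0 kcal/mol and then +2.1 kcal/mol: a move of 0.1 kcal/mol.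

With 865 pairs of 961 reactions of this class counted, barriers move by 3.1 kcal/mol in the median, gaps by 0.2 kcal/mol, each taken without its sign; in eight of ten pairs the gap moves by 0.6 kcal/mol at most; the order that is called at M06-2X/def2-TZVP, in 479 pairs, stands at ωB97M-V/def2-TZVP in 462, is turned round in none and is too close to call in 17; this pair is among those counted.

When a further pair of the class is taken up, the gap at M06-2X/def2-TZVP carries over to ωB97M-V/def2-TZVP as it is, within 0.6 kcal/mol in eight cases of ten; a single barrier is another matter: its median move, 3.1 kcal/mol, is at least twice the gap's, 0.2 kcal/mol; the 0.6 kcal/mol comes from the spread of the gaps' moves and says nothing of the error of either level.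

Worked on this pair: a move of 0.1 kcal/mol, within the allowance of 0.6 kcal/mol; the chloro member has the lower barrier at M06-2X/def2-TZVP and at ωB97M-V/def2-TZVP alike: the order holds.

How often such an estimate holds was counted on some computed cases of the class; for further cases it may hold less often.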